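`N[c:5]1[nH][n:9][cH:6][c:4]1O`

Notes on the bonds to be made and broken between C5, N9, C6 and C4: `N[c:5]1[nH][n:9][cH:6][c:4]1O>>N[C:5]12N[N:9]1[CH:6]=[C:4]2O`. A class here gathers steps in which the same bonds change; in this step a carbon-nitrogen bond forms, an aromatic carbon-carbon bond becomes a double bond, an aromatic carbon-carbon bond becomes a single bond, two aromatic carbon-nitrogen bonds become single bonds and an aromatic nitrogen-nitrogen bond becomes a single bond; its fellow members are steps that start from one molecule, from two public data sets, recomputed here. The class takes in which changing bonds share an atom and leaves out all else in a structure; in size the members go up to 10 non-hydrogen atoms.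

The start is one molecule, a pyrazole: an aromatic five-membered ring that runs from C5 to the ring nitrogen carrying hydrogen, then to N9, C6, C4 and back to C5. C5 bears an amino group, C4 a hydroxy group and C6 a hydrogen atom. N9 bears nothing beyond its two ring neighbours. C5 and N9 are both bonded to the nitrogen carrying hydrogen, which puts them across the ring from each other.

C5-N9 is the one bond made, across the ring, and no bond breaks outright. C5-C4 drops to a single bond, C4-C6 rises to a double bond, and C6-N9 drops to a single bond.

The product is a bicycle fused along the new C5-N9 bond: a three-membered ring of C5, N9 and the nitrogen carrying hydrogen, and a four-membered ring of C5, N9, C6 and C4. C5 now has four non-hydrogen neighbours, and N9 has three single bonds and no hydrogen.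

Gas phase, electronic energies, barriers from the minimum at the reactant end of the path; the geometries come from B3LYP-D3(BJ)/def2-SVP. This step's barrier reads 91.8 kcal/mol at M06-2X/def2-TZVP and 89.9 kcal/mol at ωB97M-V/def2-TZVP, a move by -1.9 kcal/mol. Over 55 steps of the class, computed alike, that change has a median of -2.1 kcal/mol; its middle eight tenths run from -2.4 kcal/mol to -1.7 kcal/mol: this step lies inside that span. The barrier at ωB97M-V/def2-TZVP of a next step computed alike is estimated by its barrier at M06-2X/def2-TZVP with the class's median added, give or take 0.4 kcal/mol: it held in eight of ten or more of these steps. This step's own two misses: 1.9 kcal/mol with nothing added, 0.2 kcal/mol with the median added (89.7 kcal/mol against 89.9 kcal/mol); the second is within the allowance. This step is itself among the 55 steps counted.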